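`C[C:7](=[O:9])[CH:3]=[C:2]=[O:4].CCO[C:10]#[CH:1]>>CCO[c:10]1[o:9][c:7](C)[cH:3][c:2](=[O:4])[cH:1]1`

`C[C:7](=[O:9])[CH:3]=[C:2]=[O:4].FC(F)(F)[C:10]#[CH:1]>>C[c:7]1[o:9][c:10](C(F)(F)F)[cH:1][c:2](=[O:4])[cH:3]1`

The pair shown is made of two reactions of a single class: from left to right as drawn, a [4+2] cycloaddition of an alpha-oxoketene with an alkyne to a 4H-pyran-4-one each time.

The ethoxy member and the trifluoromethyl member differ at one place, the group on C10 of the alkyne: the ethoxy member carries an ethoxy group, bound through its oxygen, and the trifluoromethyl member a trifluoromethyl group, bound through its carbon. The left-hand side of each reaction holds two separate molecules. One of them, common to both reactions, is the alpha-oxoketene, in which C7 bears the carbonyl oxygen O9 and is joined through C3 to the ketene unit of C2 and O4. The other is the terminal alkyne, with C10 triple-bonded to C1. The right-hand side holds one molecule, a six-membered ring of O9, C10, C1, C2, C3 and C7, with O4 as a carbonyl oxygen on C2. That side has two new bonds, O9-C10 and C2-C1, and no bond is gone. C7-C3 rises to a double bond, while O9-C7 and C3-C2 each drop to a single bond. C10-C1 drops to a double bond. On both sides of both reactions the changed group stands directly on C10, an atom whose bonds change; on the right-hand side, C10 is the ring atom between O9 and C1.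

Only the kind of energy changes; level and medium stay B3LYP-D3(BJ)/def2-SVP and the gas phase; reaction energies are ranked with their signs, the more negative being the lower, and not ranked at 1.0 kcal/mol or less apart; a reaction energy is, for both members, the difference between the separate, relaxed molecules of the two sides, left-hand side subtracted from right-hand side; the four numbers rest on the structures optimised at B3LYP-D3(BJ)/def2-SVP, on which the harmonic frequencies are computed at the same level; the conditions behind a free energy are an ideal gas at 1 atm for each molecule, and 298.15 K; both reactions join two molecules into one; the entropy lost with the free motion of two molecules enters only the free energy, with a plus sign. The reaction energies in electronic energy are -75.0 kcal/mol (the ethoxy member) and -66.6 kcal/mol (the trifluoromethyl member); the two differ by 8.4 kcal/mol, with the ethoxy member the lower. For the reaction energy in free energy the calculation returns -54.7 kcal/mol for the ethoxy member and -47.5 kcal/mol for the trifluoromethyl member; the difference comes to 7.2 kcal/mol, and the lower value belongs to the ethoxy member. On paper, the trifluoromethyl member's reaction forwards and the ethoxy member's backwards add up to an exchange, whose energy is the trifluoromethyl member's reaction energy less the ethoxy member's. The ethoxy member's reaction energy shifts by +20.3 kcal/mol between electronic energy and free energy; the trifluoromethyl member's shifts by +19.1 kcal/mol: the difference goes from +8.4 kcal/mol to +7.2 kcal/mol, a change of 1.2 kcal/mol. For 333 pairs from 229 reactions of the class, this change of the kind of energy shifts a reaction energy by 18.8 kcal/mol and the difference within a pair by 0.5 kcal/mol, median sizes; in eight pairs out of ten the difference changes by at most 1.1 kcal/mol; a lower member is named in electronic energy in 217 pairs; in free energy that member stays lower in 201, gives way in none, and the call is too close in 16; that count includes this pair. In the case of one more pair from this class, the difference in free energy can be put equal to the one in electronic energy, a rule that is off by 1.1 kcal/mol or less eight times out of ten; in 201 of the 217 ranked pairs the lower member stays the same; the 0.5 kcal/mol of a difference compares with 18.8 kcal/mol for a reaction energy on its own: at least double; the 1.1 kcal/mol reflects how the differences scatter, not how accurate the harmonic treatment is. The rule, applied to this pair, misses by 1.2 kcal/mol, outside the 1.1 kcal/mol allowed; the ethoxy member stays the lower member, in electronic energy and in free energy.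

How often such an estimate holds was counted on some computed cases of the class; for further cases it may hold less often.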